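Let's look at this step together: `Cl[C:4]1=[CH:6]C[CH:2]=[CH:1]1.CC(=O)OC[CH:8]=[O:3]>>CC(=O)OC[C@H:8]1[C@@H:6]2C[C@@H:2]([CH:1]=[C:4]2Cl)[O:3]1`. What sits on or next to the reacting atoms? In the five-membered ring, chlorine stands on C4, and C4 is doubly bonded to C6, so the chlorine is right next to a reacting carbon. The other reacting carbon of the ring is C2, which carries a hydrogen and is doubly bonded to C1. A methylene group links C2 and C6. On the partner, the aldehyde carbon C8 carries the acetoxymethyl group, and O3 is the aldehyde oxygen.

Which bonds must change? Two bonds form: C6-C8 and C2-O3. C8-O3 drops to a single bond. C6-C4 drops to a single bond, and so does C1-C2. C4-C1 rises to a double bond. As drawn, from left to right, this step is a hetero-Diels-Alder reaction of a diene with a heterodienophile.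

At the saddle point the reacting atoms form a ring of six atoms, and the transition state is endo, with the acetoxymethyl group as the reference. The saddle point and the minima on both sides were optimised at B3LYP-D3(BJ)/def2-SVP, and every other level you will meet here is a single point on those geometries. So what should you ask? How high is the barrier at each level, and how far does each number lie from the one at the geometry's own level?

The level is B3LYP-D3(BJ)/def2-SVP in the gas phase, the energies are given in electronic energy and a barrier is counted from the separated molecules, unless something else is named. Start where the geometries were found: the calculation gives a barrier that comes to 12.0 kcal/mol above the separated molecules, in electronic energy at B3LYP-D3(BJ)/def2-SVP in the gas phase. Next in line stands a barrier that comes to 20.6 kcal/mol above the separated molecules, in electronic energy at B3LYP/def2-SVP//B3LYP-D3(BJ)/def2-SVP in the gas phase. Then come two levels that share one functional and differ in basis set. The first of them brings a barrier that comes to 15.2 kcal/mol above the separated molecules, in electronic energy at ωB97X-D/def2-SVP//B3LYP-D3(BJ)/def2-SVP in the gas phase. The second brings a barrier that comes to 19.2 kcal/mol above the separated molecules, in electronic energy at ωB97X-D/def2-TZVP//B3LYP-D3(BJ)/def2-SVP in the gas phase. After that you meet a barrier that comes to 16.5 kcal/mol above the separated molecules, in electronic energy at ωB97M-V/def2-TZVP//B3LYP-D3(BJ)/def2-SVP in the gas phase. The last single point yields a barrier that comes to 13.9 kcal/mol above the separated molecules, in electronic energy at M06-2X/6-31G(d)//B3LYP-D3(BJ)/def2-SVP in the gas phase.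

What about the two ends of the step? Take the levels in the same order. You begin with a reaction energy of -13.2 kcal/mol between the separate, relaxed molecules of the two sides, in electronic energy at B3LYP-D3(BJ)/def2-SVP in the gas phase. Next stands a reaction energy of -5.0 kcal/mol between the separate, relaxed molecules of the two sides, in electronic energy at B3LYP/def2-SVP//B3LYP-D3(BJ)/def2-SVP in the gas phase. The pair with the shared functional brings a reaction energy of -17.3 kcal/mol between the separate, relaxed molecules of the two sides, in electronic energy at ωB97X-D/def2-SVP//B3LYP-D3(BJ)/def2-SVP in the gas phase. Its second member brings a reaction energy of -11.2 kcal/mol between the separate, relaxed molecules of the two sides, in electronic energy at ωB97X-D/def2-TZVP//B3LYP-D3(BJ)/def2-SVP in the gas phase. Then you have a reaction energy of -14.3 kcal/mol between the separate, relaxed molecules of the two sides, in electronic energy at ωB97M-V/def2-TZVP//B3LYP-D3(BJ)/def2-SVP in the gas phase. The list closes with a reaction energy of -18.9 kcal/mol between the separate, relaxed molecules of the two sides, in electronic energy at M06-2X/6-31G(d)//B3LYP-D3(BJ)/def2-SVP in the gas phase.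

Now back to the barriers, and to the distance of each from the geometry's own level. Take the first single point: set against B3LYP-D3(BJ)/def2-SVP, B3LYP/def2-SVP//B3LYP-D3(BJ)/def2-SVP raises the barrier, counted from the separated molecules, by 8.6 kcal/mol; both barriers are in electronic energy in the gas phase. Go on to the shared functional with its first basis set, and set against B3LYP-D3(BJ)/def2-SVP, ωB97X-D/def2-SVP//B3LYP-D3(BJ)/def2-SVP raises the barrier, counted from the separated molecules, by 3.2 kcal/mol; both barriers are in electronic energy in the gas phase. With its second basis set, set against B3LYP-D3(BJ)/def2-SVP, ωB97X-D/def2-TZVP//B3LYP-D3(BJ)/def2-SVP raises the barrier, counted from the separated molecules, by 7.2 kcal/mol; both barriers are in electronic energy in the gas phase. For the next level in the row, set against B3LYP-D3(BJ)/def2-SVP, ωB97M-V/def2-TZVP//B3LYP-D3(BJ)/def2-SVP raises the barrier, counted from the separated molecules, by 4.5 kcal/mol; both barriers are in electronic energy in the gas phase. And for the last one, set against B3LYP-D3(BJ)/def2-SVP, M06-2X/6-31G(d)//B3LYP-D3(BJ)/def2-SVP raises the barrier, counted from the separated molecules, by 1.9 kcal/mol; both barriers are in electronic energy in the gas phase.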